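`C=[C:4](/[CH:7]=[N:1]/C)[CH2:9]C`

Both reactants carry the same skeleton: an imine whose carbon C7 is bonded to C4, and C4 bears a terminal methylene group and an ethyl group attached through C9. Written out with labels, the methyl member reads `C=[C:4](/[CH:7]=[N:1]/C)[CH2:9]C>>C=[C:4]=[CH:7][N:1](C)[CH2:9]C` and the hydroxy member reads `C=[C:4](/[CH:7]=[N:1]/O)[CH2:9]C>>C=[C:4]=[CH:7][N:1](O)[CH2:9]C`. The one thing that differs is the group on N1, a methyl group in `C=[C:4](/[CH:7]=[N:1]/C)[CH2:9]C` and a hydroxy group in `C=[C:4](/[CH:7]=[N:1]/O)[CH2:9]C`. N1 is an atom that receives a new bond, and the change sits directly on a reacting atom.

Setting reactant and product side by side shows what has to happen. C9-N1 forms and C9-C4 breaks. C4-C7 rises to a double bond, which gives the allene unit of the product, and C7-N1 drops to a single bond. The four reacting atoms make a ring of four at the saddle point.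

From the structures alone, the forecaster pictured C9 as a partly cationic fragment handed from carbon to the lone pair on nitrogen. It reasoned that the barrier should depend on how readily N1 can give electron density to the incoming carbon. A methyl group was expected to leave that lone pair available, while an oxygen on N1 was expected to pull density away from nitrogen. The forecaster thought that repulsion from the oxygen lone pairs would count for less than this pull. It also expected no compensation from the product side of the hydroxy member.

Now the energies, and the convention comes with them: barriers are counted from the reactant as the data set optimised it on its own; unless something else is named they are given in electronic energy, in the gas phase, at B3LYP-D3/TZVP. The energies are the RGD1 data set's own, at B3LYP-D3/TZVP; the set assigned each saddle point to its reaction with a trained classifier and reports no path followed from any of them at a DFT level; bond orders and charges are ours, at B3LYP-D3(BJ)/def2-SVP on the data set's geometries.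

On the two barriers side by side: the blind forecast that the methyl member would have the lower barrier does not hold: the barrier in electronic energy at B3LYP-D3/TZVP in the gas phase (above the reactant as the data set optimised it on its own) for the hydroxy member, 96.9 kcal/mol, is lower than that for the methyl member, 98.6 kcal/mol. The calculation puts the difference plainly: the barrier in electronic energy at B3LYP-D3/TZVP in the gas phase (above the reactant as the data set optimised it on its own) of the hydroxy member lies 1.7 kcal/mol below that of the methyl member. On the size of the gap: the blind forecast of 3.0 kcal/mol for the gap by which the methyl member would lie below the other, both barriers taken in electronic energy at B3LYP-D3/TZVP in the gas phase (above the reactant as the data set optimised it on its own), came out 4.7 kcal/mol too large.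

The next thing to look at is each saddle point. A word on the measure: by bond order is meant the Wiberg bond order in the IAO basis, at B3LYP-D3(BJ)/def2-SVP on the data set's geometries. The changed group stands on N1. The bond to ask about is C9-N1, and then its counterpart C9-C4. For these the calculation finds that the two members are about the same in the mean share of their change in bond order that the two forming and breaking bonds have made, the share of its change in bond order that C9-N1 has made, the share of its change in bond order that C9-C4 has made and the synchronicity, all at the transition state. For the methyl member taken alone, at the transition state of the methyl member, C9-C4 is further along than C9-N1. On the position of the saddle point between the two sides, the transition state is central in both members.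

What remains is the product side, where the group on N1 sits on a nitrogen with three single bonds, and here the calculation finds that the reaction energy in electronic energy at B3LYP-D3/TZVP in the gas phase (between the molecules of the two sides, each as the data set optimised it on its own) for the methyl member, 25.4 kcal/mol, is lower than that for the hydroxy member, 32.1 kcal/mol.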